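What happens in this step, and how far does its barrier depend on the kind of calculation?

Start with the two carbons that bear the nitrogen pair in `COC(=O)[C@@H]1[C@@H](C(C)C)[C@H:9]2[CH:4]=[N:8][C@@H:7]1[N:1]=[N:2]2`: C9 and C7 each carry one hydrogen. The ring carbon beside C9 carries an isopropyl group, the ring carbon beside C7 carries a methyl ester group, and these two carbons are bonded to each other. C9 is also bonded to C4, which bears one hydrogen and is double-bonded to N8, and N8 is bonded to C7. N1 and N2 carry no hydrogen and are double-bonded to each other; N1 is bonded to C7 and N2 to C9. C9 and C7 are therefore joined by three links of two atoms each, and every pair of links closes a six-membered ring.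

The reaction as drawn is `COC(=O)[C@@H]1[C@@H](C(C)C)[C@H:9]2[CH:4]=[N:8][C@@H:7]1[N:1]=[N:2]2>>COC(=O)[C@@H]1[C@@H](C(C)C)[CH:9]=[CH:4][N:8]=[CH:7]1.[N:2]#[N:1]`. The step drawn here, read from left to right, is a retro-Diels-Alder loss of dinitrogen from the bicyclic adduct of an azine and an alkene.

Two bonds break: C9-N2 and N1-C7. N2-N1 rises to a triple bond, and that pair of atoms leaves as dinitrogen, `N#N`. In the ring that stays, C9-C4 rises to a double bond, N8-C4 drops to a single bond, and C7-N8 rises to a double bond. What is new in `COC(=O)[C@H]1[CH:7]=[N:8][CH:4]=[CH:9][C@@H]1C(C)C` is one six-membered ring in place of the bicycle, with C9, C4 and C7 each bearing one hydrogen and N8 bearing none.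

On geometries from B3LYP-D3(BJ)/def2-SVP throughout: electronic energies in the gas phase, with barriers from the reactant at its lowest located minimum. From B3LYP-D3(BJ)/def2-SVP to B3LYP-D3(BJ)/def2-TZVP this step's barrier goes from 7.1 kcal/mol to 5.8 kcal/mol: by -1.3 kcal/mol. The class's own record, 376 steps computed alike: a median move of -1.3 kcal/mol, eight of ten from -1.5 kcal/mol to -1.1 kcal/mol: this step lies inside that span. For a next step of this class computed alike, add the class's median to its barrier at B3LYP-D3(BJ)/def2-SVP and allow 0.2 kcal/mol either way for the barrier at B3LYP-D3(BJ)/def2-TZVP: in the class itself that held for eight of ten or more of the steps. On this step itself the barrier at B3LYP-D3(BJ)/def2-SVP lies 1.3 kcal/mol from the one at B3LYP-D3(BJ)/def2-TZVP; the median added brings it to 5.8 kcal/mol, 0.0 kcal/mol away: within the allowance. This step belongs to the 376 steps counted.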